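Start with what stands on the atoms that react. The diene `c1ccc([C:7]([CH:8]=[CH2:4])=[CH2:6])cc1` is a chain of four carbons, C6, C7, C8 and C4, with a phenyl group on C7, one of the two inner carbons. C8, the other inner carbon, carries a hydrogen. The two ends of the chain, C6 and C4, are plain methylene ends: C6 is bonded directly to the phenyl-bearing carbon, and C4 is one carbon further away from it. The partner `C=C[CH:9]=[O:3]` is an aldehyde with a vinyl group on its carbonyl carbon: C9 holds the oxygen O3, one hydrogen and that vinyl group. As drawn, the vinyl group keeps its double bond throughout, and so does the phenyl ring keep its shape as a ring. The whole change is `c1ccc([C:7]([CH:8]=[CH2:4])=[CH2:6])cc1.C=C[CH:9]=[O:3]>>C=C[C@@H:9]1[CH2:6][C:7](c2ccccc2)=[CH:8][CH2:4][O:3]1`. The new bond C6-C9 forms between the methylene end beside the phenyl-bearing carbon and the aldehyde carbon, and in the same step the new bond C4-O3 forms between the other methylene end and the aldehyde oxygen. Also in that step, C9-O3 drops to a single bond, C6-C7 drops to a single bond, C8-C4 drops to a single bond, and C7-C8 rises to a double bond. The product `C=C[C@@H:9]1[CH2:6][C:7](c2ccccc2)=[CH:8][CH2:4][O:3]1` is a ring of six atoms, one of them oxygen: going round, O3, C9, C6, C7, C8, C4. The phenyl group ends up on C7, at one end of the ring's only carbon-carbon double bond, and C8 at the other end of it still carries its hydrogen. The vinyl group ends up on C9, beside the ring oxygen. That carbon keeps its hydrogen as well, so it now holds four different groups and is drawn as one mirror form. C6 is the ring methylene between C9 and C7, and C4 is the ring methylene bonded to O3. For this reaction's class there is a card, counted over 30 reactions that we computed ourselves; as drawn, each is a hetero-Diels-Alder reaction of a diene with a heterodienophile, and each has a path that joins its two ends; all of them are computed here along the path that takes the endo approach, and pair a 2-substituted open-chain diene with an aliphatic aldehyde; the card was counted without this reaction, of which the same holds. A barrier counts from the separated molecules; all energies are electronic, at ωB97M-V/def2-TZVP//B3LYP-D3(BJ)/def2-SVP in the gas phase. Eight of ten barriers of the card lie between 19.1 kcal/mol and 29.4 kcal/mol; the median, 27.0 kcal/mol, is the estimate for this reaction. The card's test on itself: each member is left out in turn and given the median of the others; the mean absolute error is 2.6 kcal/mol, and 60% of the estimates lie within two kcal/mol. This reaction's calculated barrier is 25.2 kcal/mol. This barrier lies inside the span in which eight of ten of the card's barriers lie. At 1.8 kcal/mol too high, the estimate's miss is smaller than the card's mean error of 2.6 kcal/mol. At the saddle point, for C6-C9 eight of ten of the card's reactions have 2.03 Å to 2.10 Å; their median, the estimate, is 2.06 Å, and the calculation gives 2.08 Å, 0.02 Å from it; for C4-O3 eight of ten of the card's reactions have 1.95 Å to 2.04 Å; their median, the estimate, is 2.00 Å, and the calculation gives 1.98 Å, 0.02 Å from it. C6-C9 is the longer of the two forming bonds in the card's estimate and in the calculation alike. Judged by how far the bond changes have come, the transition state is central.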